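`CC[C@@]1(C=O)C[C@@H:9]2[C:2](=O)[O:8][C@H:5]1[CH:6]=[CH:4]2>>O=[C:2]=[O:8].CC[C@@]1(C=O)C[CH:9]=[CH:4][CH:6]=[CH:5]1`

`O=C[C@]1(c2ccccc2)C[C@@H:9]2[C:2](=O)[O:8][C@H:5]1[CH:6]=[CH:4]2>>O=[C:2]=[O:8].O=C[C@]1(c2ccccc2)C[CH:9]=[CH:4][CH:6]=[CH:5]1`

The two reactions shown share their class: either one, taken from left to right as drawn, is a retro-Diels-Alder loss of carbon dioxide from the bicyclic adduct of a 2-pyrone and an alkene.

The ethyl member and the phenyl member have the same reacting core. On the left-hand side of each stands a six-membered carbon ring spanned by an ester bridge: C2, which carries the carbonyl oxygen, is bonded to C9, O8 is bonded to C5, and C2 and O8 are joined to each other. The ring has one double bond, between C4 and C6. On the right-hand side of each stand two molecules: carbon dioxide and a six-membered carbon ring with two double bonds. The carbon dioxide is made up of C2, O8 and the carbonyl oxygen of the ester. Two bonds are gone: C9-C2 breaks and C5-O8 breaks. O8-C2 rises to a double bond. In the ring, C9-C4 rises to a double bond, C6-C5 rises to a double bond, and C4-C6 drops to a single bond.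

The changed group is the ethyl group in the ethyl member and the phenyl group in the phenyl member. It is bonded to an unlabelled ring carbon that also bears a formyl group. On both sides, that carbon is bonded directly to C5, and a methylene group separates it from C9. The changed group is on no atom whose bonds change: one carbon lies between it and C5.

What is compared throughout is the electronic reaction energy at B3LYP-D3(BJ)/def2-SVP; structures are not part of the comparison: reactants and products are the gas-phase ones in both media; which member has the lower, that is the more negative, reaction energy is said only for differences above 1.0 kcal/mol; a reaction energy is, for both members, the difference between the separate, relaxed molecules of the two sides, left-hand side subtracted from right-hand side.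

The ethyl member has a reaction energy of -3.5 kcal/mol in the gas phase, the phenyl member one of -4.5 kcal/mol; neither is named as the lower, since 1.0 kcal/mol is too close to call.

In a conductor-like polarizable continuum model of acetonitrile the reaction energy of the ethyl member is 0.2 kcal/mol and that of the phenyl member -0.9 kcal/mol; the phenyl member's reaction energy is the lower of the two, by 1.1 kcal/mol.

On paper, the phenyl member's reaction forwards and the ethyl member's backwards add up to an exchange, whose energy is the phenyl member's reaction energy less the ethyl member's.

Between the gas phase and the conductor-like model of acetonitrile the shifts in reaction energy are +3.7 kcal/mol for the ethyl member, +3.6 kcal/mol for the phenyl member; with its sign, the difference is -1.0 kcal/mol before and -1.1 kcal/mol after the change, 0.1 kcal/mol apart.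

For this class the count runs over 107 pairs, which draw on 109 reactions: a reaction energy shifts by 3.6 kcal/mol in the median, a difference by 0.5 kcal/mol (sizes only); eight in ten differences change by 0.9 kcal/mol at most; a lower member is named in the gas phase in 50 pairs; in the conductor-like model of acetonitrile that member stays lower in 41, gives way in none, and the call is too close in 9; the pairs counted for the class include this pair.

Given a further pair from this class, estimate the difference in the conductor-like model of acetonitrile by the one in the gas phase; eight times out of ten the two lie within 0.9 kcal/mol; the ranking is kept in 41 of 50 ranked pairs; a difference changes by 0.5 kcal/mol in the median, a reaction energy on its own shifts by 3.6 kcal/mol: at least twice as much; whether the continuum model is right in itself, these counts do not say.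

In this pair the difference changes by 0.1 kcal/mol, within the rule's 0.9 kcal/mol; the call is too close in the gas phase; in the conductor-like model of acetonitrile the lower reaction energy belongs to the phenyl member.

How often such an estimate holds was counted on some computed cases of the class; for further cases it may hold less often.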